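`CC[C:9]#[C:7][CH2:5][B:1](OC)OC.[CH2:2]=[O:8]`

C9-C2 and B1-O8 have to be made and C5-B1 has to be broken in this reaction: `CC[C:9]#[C:7][CH2:5][B:1](OC)OC.[CH2:2]=[O:8]>>CC[C:9](=[C:7]=[CH2:5])[CH2:2][O:8][B:1](OC)OC`. As drawn, from left to right, this step is a propargylboration of an aldehyde, in which the far end of the triple bond takes the carbonyl carbon over a ring of six.

The left side holds two molecules. One is a boronic ester: B1 carries two methoxy groups and a methylene carbon, C5. C5 is joined to C7, one end of a triple bond whose other end, C9, carries an ethyl group. The other molecule is formaldehyde, with C2 doubly bonded to O8 and two hydrogens on C2.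

The right side is a single molecule, an allene with a borate ester on a side arm. C9-C2 forms, and C9 then bears the ethyl group and C2. B1-O8 forms at the other end of that arm. C5-B1 breaks: B1 passes from C5 to O8 and ends up with three oxygens around it and no carbon. C5 stays behind as the methylene end of the allene. C7-C5 rises to a double bond. C9-C7 is triple on the left and double on the right, and C7 carries two double bonds and no hydrogen. O8-C2 drops to a single bond, and C2 is a methylene carbon between C9 and O8.

The comparison is of electronic energies in the gas phase; a reaction energy is the difference between the separate, relaxed molecules of the two sides; one set of geometries, optimised at B3LYP-D3(BJ)/def2-SVP, serves both levels. From B3LYP-D3(BJ)/def2-SVP to ωB97M-V/def2-TZVP this step's reaction energy goes from -51.2 kcal/mol to -47.3 kcal/mol: the reaction energy shifts by +3.9 kcal/mol. Within the class, over 34 counted steps, the median shift is +3.8 kcal/mol, with eight of ten between +2.9 kcal/mol and +4.7 kcal/mol; among those counted, this step lies inside that span. For a further step of this class, its reaction energy at B3LYP-D3(BJ)/def2-SVP plus 3.8 kcal/mol stands for the one at ωB97M-V/def2-TZVP, give or take 0.9 kcal/mol, as far as that span reaches from the median; the margin tells how well the one level can stand in for the other in this class, not how accurate either is. On this step: -51.2 kcal/mol plus 3.8 kcal/mol gives -47.4 kcal/mol; the value computed at ωB97M-V/def2-TZVP is -47.3 kcal/mol; 0.1 kcal/mol apart, inside the margin.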